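We begin at the reactant end of the path, with both partners on the board and every bond as drawn. Here is the whole step, with the reacting atoms labelled: `CC(=O)/[CH:7]=[N+:3](/C)[O-:4].CC[C:5](C)=[CH2:9]>>CC[C@@:5]1(C)[C@H:7](C(C)=O)[N:3](C)[O:4][CH2:9]1`. The step drawn here, read from left to right, is a 1,3-dipolar cycloaddition of a nitrone to an alkene.

Let us take the partners one at a time. The first is `CC(=O)/[CH:7]=[N+:3](/C)[O-:4]`. C7 carries one hydrogen and an acetyl group and is doubly bonded to N3. N3 carries a methyl group and O4, with a formal positive charge on N3 and a formal negative charge on O4. The second partner is `CC[C:5](C)=[CH2:9]`. C5 carries a methyl group and an ethyl group and is doubly bonded to C9, a methylene end.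

Now we read across the arrow. C7 is joined to C5 and O4 is joined to C9, so two bonds form, C7-C5 and O4-C9. C7-N3 drops to a single bond, and C5-C9 drops to a single bond. N3-O4 is drawn single on both sides. The acetyl group on C7, the methyl group on N3 and the ethyl group on C5 are drawn alike on both sides. The product holds a ring of five atoms, and its formal charges are gone. In it, C5 and C7 are both stereocentres. The path on our board passes through an exo transition state, with the carbonyl of the acetyl group s-trans to the reacting C7-N3 double bond.

Two conventions go up in the corner of the board. Unless something else is named, an energy here is an electronic energy at B3LYP-D3(BJ)/def2-SVP in the gas phase and a barrier is counted from the complex of the two partners. The charges are IAO charges and the bond orders are of Wiberg's kind, in the IAO basis.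

What stands between C7 and C5, and between O4 and C9, at a point on the climb, and what is the energy there? 26% of the way along the stretch of the path in which the bonds change, the electronic energy at B3LYP-D3(BJ)/def2-SVP in the gas phase lies 14.4 kcal/mol above the complex of the two partners; C7-C5 measures 2.54 Å (bond order 0.12), O4-C9 measures 2.28 Å (0.16).

We keep our eyes on these four atoms, C7, C5, O4 and C9, and turn to the saddle point. Where does the transition state lie? 52% of the stretch of the path in which the bonds change lies before the transition state. How high does it stand? The calculation gives a barrier of 20.5 kcal/mol above the complex of the two partners, in electronic energy at B3LYP-D3(BJ)/def2-SVP in the gas phase. Beside it stands a barrier of 23.6 kcal/mol above the complex of the two partners, in electronic energy at ωB97M-V/def2-TZVP//B3LYP-D3(BJ)/def2-SVP in the gas phase. And how far have the bonds come there? Judged by how far the bond changes have come at the transition state, 42% on average (under 40% early, over 60% late), the transition state is central; the per cent of the stretch says where it lies on the way, which is another measure. The path runs in one stage.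

On the far side of the saddle point, what stands between C7 and C5, and between O4 and C9? 96% of the way along the stretch of the path in which the bonds change, the electronic energy at B3LYP-D3(BJ)/def2-SVP in the gas phase lies 6.0 kcal/mol below the complex of the two partners; C7-C5 measures 1.72 Å (bond order 0.86), O4-C9 measures 1.51 Å (0.91).

The point at 96% of that stretch is not the path's end: its energy stands 10.6 kcal/mol above the minimum at the product end of the path. The step has a reaction energy that comes to -16.6 kcal/mol between the minima at the two ends of the path, in electronic energy at B3LYP-D3(BJ)/def2-SVP in the gas phase.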